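The benzofuran ring, the phenylsulfonyl group and the pincer frame on manganese stay as they are on both sides of this step, and that is where I look first when I open a catalytic cycle. The partners are a keto sulfone and a manganese hydride complex: `O=S(=O)(C[C:6](c1cc2ccccc2o1)=[O:7])c1ccccc1.[MnH:5]<-1<-2(<-[C-]#[O+])(<-[C-]#[O+])<-[NH:1](CC[P:3]2(C)C)CC[P:2]1(C)C>>[Mn+:5]<-1<-2(<-[C-]#[O+])(<-[P:2](C)(C)CC[NH:1]1CC[P:3]2(C)C)<-[C-]#[O+].O=S(=O)(C[C@@H:6](c1cc2ccccc2o1)[O-:7])c1ccccc1`. The step is the shift of a hydride from a pincer complex of manganese to a carbonyl group, as far as the ion pair. When you read the metal end, keep one convention in mind: an arrow in the drawing is a bond whose two electrons come from the ligand. Behind both energies and geometries stands OrbMol v2, which is a neural network potential. The ligands of Mn5 at the start include two carbon monoxide ligands and an amine pincer with two dimethylphosphino arms. The action sits at the ketone carbon C6 and at H5 on the metal. In the drawing C6-H5 forms, and Mn5-H5 breaks. O7 stays on C6 and H1 stays on N1 throughout.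

The drawing leaves several things open. Do the partners begin as separate bodies? The two molecules make up a single complex at the start. The complex was computed as a singlet at all three points. No bond lengths are given for the start and the end, as too few were checked.

How far has H5 travelled at the top of the barrier? C6-H5 comes to 1.61 Å at the top of the barrier, and Mn5-H5 is 1.71 Å at the top of the barrier. Has the hydrogen on the nitrogen joined in by then? At the top of the barrier O7···H1 stands at 2.30 Å, and N1-H1 is 1.02 Å at the top of the barrier. What does the path of H5 look like, and what has become of the ketone? The angle Mn5-H5-C6 is 145° at the top of the barrier, and O7-C6 is 1.24 Å at the top of the barrier. Does the pincer keep its grip on the metal meanwhile? Mn5-N1 is 2.14 Å at the top of the barrier, and Mn5-P3 is 2.24 Å at the top of the barrier. Mn5-P2 measures 2.28 Å at the top of the barrier.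

What holds the partners together in the final form? The step ends at an ion pair, in which O7 is held by H1 on N1. Does H5 let go of the metal entirely? At the end H5 still bridges to Mn5, although the drawing gives no bond.

Now the energies. OrbMol v2 approximates ωB97M-V/def2-TZVPD, and a small network taught at that level on similar steps corrected its electronic energies. Zero-point energy is left out of the electronic energies, and a hydrogen moves in this step. The measure is gas-phase electronic energy, from the starting form. The step has to pass a barrier of 5.9 kcal/mol. The start is one located arrangement of the partners, in one conformer, which need not be the lowest. The step ends 2.4 kcal/mol above its start. That leaves a barrier that comes to 3.5 kcal/mol for the way back.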